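`CCOC(=O)[C@@H:4](C(C)C)[C:5](=O)[N:6]=[N+:1]=[N-:7]>>CCOC(=O)[C@@H:4](C(C)C)[N:6]=[C:5]=O.[N:1]#[N:7]`

`CC(C)[C@H:4](C(C)(C)C)[C:5](=O)[N:6]=[N+:1]=[N-:7]>>CC(C)[C@H:4](C(C)(C)C)[N:6]=[C:5]=O.[N:1]#[N:7]`

The pair shown is made of two reactions of a single class: from left to right as drawn, a Curtius rearrangement each time.

The ethoxycarbonyl member and the tert-butyl member share the same working end: a carbonyl carbon, C5, joined on one side to C4 and on the other to a chain of three nitrogens, N6, N1 and N7. Each left-hand side is a single molecule, an acyl azide. Each right-hand side is two molecules: an isocyanate and a molecule of nitrogen made up of N1 and N7. The bond changes are the same in both reactions. C4-N6 forms as a new bond. C4-C5 breaks, and N6-N1 breaks. C5-N6, drawn single on the left, rises to a double bond on the right. N1-N7, drawn double on the left, is a triple bond on the right. The one group that differs between the two reactions is the remaining substituent of interest on C4. The ethoxycarbonyl member has an ester group there, attached through its carbonyl carbon, and the tert-butyl member has a tert-butyl group, attached through its central carbon. On both sides of each reaction, this group stands directly on C4, an atom whose bonds change.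

One definition serves both members: right-hand side less left-hand side, taken between the separate, relaxed molecules of the two sides; two reaction energies within 1.0 kcal/mol of each other are too close to call; otherwise the more negative one is named as the lower; only the kind of energy changes; level and medium stay B3LYP-D3(BJ)/def2-SVP and the gas phase; neither kind of energy has structures of its own: structures and harmonic frequencies are those of B3LYP-D3(BJ)/def2-SVP; each free energy is that of ideal gases at 1 atm and 298.15 K; where one molecule becomes two, vibration is traded for the free motion of a further molecule, and the entropy so gained puts the reaction energy in free energy below the electronic one.

Taken in electronic energy, the reaction energy is -47.3 kcal/mol in the ethoxycarbonyl member's case and -46.1 kcal/mol in the tert-butyl member's: a difference of 1.2 kcal/mol, and the ethoxycarbonyl member lies lower.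

The ethoxycarbonyl member has a reaction energy of -59.4 kcal/mol in free energy, the tert-butyl member one of -59.4 kcal/mol: to the tenth the two values agree, too close to call.

The tert-butyl member's reaction energy less the ethoxycarbonyl member's equals the energy of an exchange on paper, in which the tert-butyl member's reaction runs forwards and the ethoxycarbonyl member's backwards.

On going from electronic energy to free energy the reaction energy of the ethoxycarbonyl member shifts by -12.1 kcal/mol, the one of the tert-butyl member by -13.3 kcal/mol; the difference was +1.2 kcal/mol and becomes 0.0 kcal/mol: a change of 1.2 kcal/mol.

For 297 pairs from 203 reactions of the class, one reaction energy shifts by 12.7 kcal/mol and a pair's difference by 0.4 kcal/mol (median sizes); in eight pairs out of ten the difference changes by 0.8 kcal/mol at most; for the 148 pairs that can be ranked in electronic energy, the ranking in free energy is the same in 126, reversed in none and too close to call in 22; that count includes this pair.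

If the pair is a new one of this class, estimate the difference in free energy by the one in electronic energy; eight times out of ten the two lie within 0.8 kcal/mol; of the 148 ranked pairs the ranking survives in 126; for a single reaction energy the median shift is 12.7 kcal/mol, two times the difference's 0.4 kcal/mol or more; agreement between the two settings is counted; the accuracy of the harmonic treatment is a separate matter.

In this pair the difference changes by 1.2 kcal/mol, outside the rule's 0.8 kcal/mol; the ethoxycarbonyl member lies lower in electronic energy, while in free energy no lower member can be named.

How often such an estimate holds was counted on some computed cases of the class; for further cases it may hold less often.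

On the same geometries the more reliable ωB97M-V/def2-TZVP gives electronic reaction energies of -56.3 kcal/mol for the ethoxycarbonyl member and -55.0 kcal/mol for the tert-butyl member.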